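`CO[C:7]1=[CH:8][CH:1]=[CH:9]C1.N#C[C:4]#[CH:6]`

Start with the ring of six reacting atoms at the saddle point, C7, C8, C1, C9, C6 and C4, and keep it in view as you read the reaction: `CO[C:7]1=[CH:8][CH:1]=[CH:9]C1.N#C[C:4]#[CH:6]>>CO[C@@:7]12C[C@@H:9]([CH:1]=[CH:8]1)[CH:6]=[C:4]2C#N`. The step drawn here, read from left to right, is a Diels-Alder reaction with an alkyne as the dienophile. What are the two molecules? On the left you have a substituted cyclopentadiene, a five-membered ring of carbon atoms. Its two double bonds are C7-C8 and C1-C9, linked by the single bond C8-C1, and the fifth ring atom, a methylene carbon, joins C7 to C9. What sits on this diene? C7 bears a methoxy group, the one substituent on the ring, while C8, C1 and C9 each bear one hydrogen. The partner is cyanoacetylene, and its reacting bond is the triple bond C4-C6. C4 bears the cyano group and C6 bears one hydrogen.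

Which bonds change? Two bonds form. C7-C4 joins the diene carbon with the methoxy group to the alkyne carbon with the cyano group, and C9-C6 joins the other end of the diene to the alkyne carbon with the hydrogen. Within the diene, C8-C1 rises to a double bond, and C7-C8 and C1-C9 each drop to a single bond. C4-C6, drawn as a triple bond on the left, is drawn as a double bond on the right.

And what is new in the product? Three bridges now span C7 and C9: the methylene carbon, the pair C8 and C1, and the pair C4 and C6. C7 is a bridgehead carbon with the methoxy group and no hydrogen, and C9 is a bridgehead carbon with one hydrogen.

B3LYP-D3(BJ)/def2-SVP, gas phase, for energies, geometries and harmonic frequencies alike; in this class two molecules meet at the saddle point, and both barriers count from the separated molecules. The energy that vibrations keep at absolute zero, the zero-point energy, differs between starting point and saddle point: that difference is added. A correction of +1.3 kcal/mol leads from 5.5 kcal/mol in electronic energy to 6.8 kcal/mol with zero-point energy. 78 reactions counted for the class: a median correction of +1.0 kcal/mol, four in five between +0.6 kcal/mol and +1.2 kcal/mol. A margin of 0.4 kcal/mol around the electronic barrier plus 1.0 kcal/mol took in at least four in five of these reactions: keep it for a further reaction. 5.5 kcal/mol plus 1.0 kcal/mol makes 6.5 kcal/mol; computed: 6.8 kcal/mol; the gap, 0.3 kcal/mol, lies inside the margin. This step's electronic barrier is better taken from ωB97M-V/def2-TZVP, which on the same geometries gives 13.3 kcal/mol.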